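On seeing `[H]/N=[C:4](\C)[C@H:5](C)[NH:8][N:1](C)C`, the forecaster thought of the four reacting atoms C4, C5, N8 and N1 as a small ring. The forecaster pictured the dimethylamino nitrogen N1 swinging from N8 onto the imine carbon C4.

What do the drawn structures themselves say? In the reactant, N1 carries two methyl groups and is bonded to N8, N8 is bonded to C5, and C5 is bonded to C4. In the products `[H]/[N:8]=[CH:5]/C` and `[H]/N=[C:4](\C)[N:1](C)C`, N1 sits on C4. N1-C4 forms, C5-C4 breaks, N1-N8 breaks, and C5-N8 rises to a double bond.

How high would the barrier be? The forecaster reasoned that the two methyl groups should make N1 a willing nucleophile and that C4 should be electrophilic as an imine carbon. It thought the bond between the two nitrogen atoms would be the easiest of the breaking bonds to give up. Against this, the forecaster argued that a four-membered ring would force N1 to approach C4 at a cramped angle. It reasoned that two sigma bonds would have to lengthen while only one new sigma bond forms, so poor orbital overlap should keep the barrier above that of a six-centre shift.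

How would the saddle point look? The forecaster expected C5-C4 to be stretched beyond a normal single bond but not severed, and expected N1-C4 to be partly formed. The forecaster judged that breaking and forming bonds would be developed to a like degree, so the transition state should be central.

Bond orders (Wiberg, IAO basis) and IAO charges are ours, at B3LYP-D3(BJ)/def2-SVP on the geometries of the RGD1 data set. The saddle point and the energies are that set's own: electronic energies at B3LYP-D3/TZVP in the gas phase, each side as the set optimised it, each molecule on its own. The set assigned the saddle point to this reaction with a trained classifier, and it reports no path followed from it at a DFT level.

How close is N1 to C4? The optimised saddle point has N1-C4 measuring 1.57 Å at the transition state. On this new bond: the forecast of 1.85 Å for N1-C4 came out 0.28 Å too long.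

How long is the carbon-carbon bond that breaks? The same structure shows C5-C4 measuring 1.88 Å. The forecast of 2.10 Å for C5-C4 came out 0.22 Å too long.

What of the third bond of the ring? The geometry has N1-N8 measuring 1.83 Å, and the analysis assigns a bond order of 1.20 for C5-N8.

How far has each bond come? In shares of bond order, N1-C4 has made 70% of its change in bond order, and C5-C4 has made 45% of its change in bond order. For the bond between the nitrogen atoms, N1-N8 has made 42% of its change in bond order. Set side by side, at the transition state, C5-C4 is less advanced than N1-C4, and at the transition state, C5-C4 and N1-N8 are about equally far along. Against the forecast that breaking and forming bonds would be developed to a like degree, the forming bond is ahead of both breaking bonds. Over the set, on average the three forming and breaking bonds stand at 52% of their change in bond order at the transition state. As to where the saddle point stands between the two sides, the blind forecast that the transition state would be central holds: the saddle point is central.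

What does the step give back? The energies of the two sides yield a reaction energy of -12.6 kcal/mol. For the back reaction there is a reverse barrier above the separate products that comes to 77.7 kcal/mol.

How high is the climb? The calculation finds a barrier of 65.1 kcal/mol above the reactant. Concerning that height, the blind forecast of 46.0 kcal/mol for the barrier came out 19.1 kcal/mol too low.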